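What happens to the bonds in this step, and how high is its barrier?

Let us begin with the ring of six reacting atoms at the saddle point of `N[CH:3](C[C:2](O)=[O:8])[OH:7]>>N[C:3](C[CH:2](O)[OH:8])=[O:7]`: C3, H3, C2, O8, H7 and O7. In this step a carbon-hydrogen bond forms, a hydrogen-oxygen bond forms, a carbon-hydrogen bond breaks, a hydrogen-oxygen bond breaks, a carbon-oxygen single bond becomes a double bond and a carbon-oxygen double bond becomes a single bond; the steps of its class, steps that start from one molecule, taken from two public data sets and computed anew, all share this pattern of bonds between the same elements. Of a structure only the changing bonds, and which of them have an atom in common, decide on membership; 10 non-hydrogen atoms is the largest member's size.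

Now take the reactant, a carboxylic acid with a chain of three carbons and every atom drawn neutral. The reacting atoms sit at the two ends of that chain. C3 is one end: it bears an amino group, the oxygen O7 with its hydrogen H7, the hydrogen H3 and the methylene carbon. C2 is the other end: it has a double bond to O8, a hydroxyl group of its own and the methylene carbon. C3 and C2 share no bond; the methylene carbon links them. As drawn, C2 bears no hydrogen and neither does O8.

Two hydrogens change partner in this step. C3-H3 breaks and C2-H3 forms. O7-H7 breaks and O8-H7 forms. In the same step C3-O7 rises to a double bond and C2-O8 drops to a single bond. In the product C3 is the carbon of a primary amide, and C2 bears two hydroxyl groups and the former H3.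

The two barriers told here count from the minimum at the reactant end of the path; in this class one molecule passes through the saddle point; all at B3LYP-D3(BJ)/def2-SVP, geometries and harmonic frequencies too, as an ideal gas at 298.15 K and 1 atm. A Gibbs free energy of activation adds to the electronic barrier the changes in zero-point energy, thermal enthalpy and, times minus the temperature, entropy. A correction of -2.7 kcal/mol leads from this step's barrier of 53.1 kcal/mol in electronic energy to 50.4 kcal/mol in free energy. 76 steps counted for the class: a median correction of -3.2 kcal/mol, four in five between -4.3 kcal/mol and -2.5 kcal/mol; this step's correction lies inside that range. For a further step of the class: its electronic barrier less 3.2 kcal/mol, margin 1.1 kcal/mol: enough in at least four of five counted steps. 53.1 kcal/mol less 3.2 kcal/mol leaves 49.9 kcal/mol; computed: 50.4 kcal/mol; the gap, 0.5 kcal/mol, lies inside the margin.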